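How close can someone get to the barrier and bond lengths of this step from the structures alone?

Let us begin with what the forecaster could see, and what not. It had the structures, the bonds that change, the level, the medium and the question; it had no number from the calculation. Here is the reaction as drawn: `N1([C@@H](CC(=N1)c1ccc(OC)cc1)c1ccc(OC)cc1)C(=O)c1[c:6](nccc1)[Cl:7].c1[c:4](cccc1)[O-:2]>>O(c1ccc([C@H]2N(N=C(c3ccc(OC)cc3)C2)C(=O)c2[c:6]([O:2][c:4]3ccccc3)nccc2)cc1)C.[Cl-:7]`. The drawing shows an attack by an anion at an aromatic carbon that bears a halogen. In the substrate, C6 is a carbon of the pyridine ring that bears Cl7 and stands beside the ring nitrogen. The phenoxide brings O2, bonded to C4. C6-O2 forms and C6-Cl7 breaks.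

The forecaster reasoned that the ring nitrogen next to C6 would take up negative charge during addition. It judged the neighbouring carbonyl to be only a moderate acceptor. It thought phenoxide a delocalised and fairly soft nucleophile. It expected chloride to leave well, and it expected little or no persistent intermediate. The forecaster pictured a single displacement with a transition state of substantial addition character. Chloride departure should only be starting there. It reasoned that the phenoxide would be held by contacts with ring hydrogens and the polar carbonyl region. It expected part of that binding to be lost as charge moves into the pyridine ring. Delocalised charge should keep the barrier in check. It expected a forming carbon-oxygen bond clearly longer than a finished aryl ether bond, and it expected a modest stretch in C6-Cl7.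

Now for the calculation. Both energies and geometries were taken from a neural network potential, OrbMol v2. Gas-phase electronic energy is meant, measured from the complex of both partners.

How high is the step? The computation shows a 19.2 kcal/mol barrier. The blind forecast of 13.0 kcal/mol for the barrier turned out 6.2 kcal/mol too low. For the step as a whole there is a reaction energy of -19.2 kcal/mol, between the minima at either end, with the products still together as one complex. A single conformer and arrangement of the partners was followed, and a lower one may exist.

How far have the bonds come? GFN2-xTB supplied charges and Wiberg bond orders. Inside the phenoxide there is a C4-O2 bond order of 1.16 in the transition state.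

Take the new bond next. The product has C6-O2 at 1.37 Å in the path's last minimum. The saddle point shows a C6-O2 bond order of 0.54 in the transition state, with C6-O2 at 1.74 Å in the transition structure. The forecast of 1.90 Å for C6-O2 turned out 0.16 Å too long.

On the leaving side, the reactant has a C6-Cl7 distance of 1.73 Å at the reactant end. The saddle point carries a C6-Cl7 bond order of 0.88 at the saddle point, with C6-Cl7 of length 1.80 Å at the saddle point. The forecast of 2.05 Å for C6-Cl7 was 0.25 Å too long. The potential was built to copy ωB97M-V with def2-TZVPD. A shift fitted to DFT on like steps lowered the energy of the saddle point by three tenths of a kcal/mol.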